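Exam question: for the reaction `C[Si](C)(C)[C:3]1=[CH:4][CH2:7][S:2](=O)(=O)[C@H:6]1C>>C[Si](C)(C)/[C:3](=[CH:6]\C)[CH:4]=[CH2:7].O=[S:2]=O`, which bonds change, where on the path does the transition state lie, and how high is the barrier?

Answer. Begin with the reactant as drawn. Its ring holds five atoms. C3 carries the trimethylsilyl group and is joined by a double bond to C4, which carries one hydrogen. C4 is joined to C7, a methylene group. C7 is bonded to S2, and S2 carries two oxygen atoms. S2 is also bonded to C6, and C6 closes the ring to C3. C6 carries a methyl group and one hydrogen, and it is drawn as a stereocentre. On the right of the arrow stand two species: sulfur dioxide, in which S2 keeps both its oxygen atoms, and an open chain that reads C6, C3, C4, C7. The trimethylsilyl group stays on C3 and the methyl group stays on C6.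

The step drawn here, read from left to right, is a cheletropic loss of sulfur dioxide from a 3-sulfolene to a diene.

Reading the two sides against each other gives the bond changes. Two bonds break, C6-S2 and C7-S2. C6-C3 rises to a double bond, C4-C7 rises to a double bond, and C3-C4 drops to a single bond. C3 and C4 each stand in two of the three carbon-carbon bonds that change, while S2 stands in both bonds that break.

This leaves four open questions. Where does the transition state lie? How high is the barrier? In how many stages do the bonds change? Where does each carbon-sulfur bond pass the midpoint of its change?

Two conventions apply to the path. For the energies, unless something else is named, an energy here is an electronic energy at B3LYP-D3(BJ)/def2-SVP in the gas phase, and a barrier is counted from the minimum at the reactant end of the path. For the bonds, bond orders are Wiberg bond orders in the IAO basis and charges are IAO charges.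

The atoms to watch are S2 and its two carbon neighbours, C6 and C7. At 1% of the stretch of the path in which the bonds change the electronic energy at B3LYP-D3(BJ)/def2-SVP in the gas phase is 6.4 kcal/mol above the minimum at the reactant end of the path, with C6-S2 at 1.88 Å (bond order 0.69), C7-S2 at 1.87 Å (0.71).

Next comes the saddle point. Where does it lie? The transition state comes at 47% of the stretch of the path in which the bonds change, and judged by how far the bond changes have come, the transition state is central. The climb to it comes out as a barrier of 19.9 kcal/mol in electronic energy above the minimum at the reactant end of the path at B3LYP-D3(BJ)/def2-SVP in the gas phase. The same saddle point carries a barrier of 34.4 kcal/mol in electronic energy above the minimum at the reactant end of the path at ωB97M-V/def2-TZVP//B3LYP-D3(BJ)/def2-SVP in the gas phase.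

In how many stages do the bonds change? Along the path the bonds change in one stage.

And the midpoints of the two carbon-sulfur bonds? C6-S2 reaches half of its change at 47% of the stretch of the path in which the bonds change. C7-S2 reaches half of its change at 40% of that stretch.

Now look at the distances from S2 to C6 and to C7 at the close of the stretch.

At 100% of the stretch of the path in which the bonds change the electronic energy at B3LYP-D3(BJ)/def2-SVP in the gas phase is 9.4 kcal/mol above the minimum at the reactant end of the path, with C6-S2 at 2.72 Å (bond order 0.08), C7-S2 at 3.02 Å (0.04). At 100% of that stretch the path is not yet at its end: the energy there lies 7.0 kcal/mol above the minimum at the product end of the path. The step as a whole has a reaction energy of 2.4 kcal/mol in electronic energy between the minima at the two ends of the path at B3LYP-D3(BJ)/def2-SVP in the gas phase. B3LYP-D3(BJ)/def2-SVP puts this step's reaction energy too low: on the same geometries ωB97M-V/def2-TZVP gives +16.4 kcal/mol.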